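In `CCC[C:2]#[N+:3][CH-:4][C:6](C)=[CH2:5]>>CCC[C:2]1=[N:3][CH:4]=[C:6](C)[CH2:5]1`, a propyl group sits on C2 and a methyl group on C6. As drawn, from left to right, this step is a 1,5-electrocyclisation of a C-vinyl nitrile ylide. The reactant carries a positive charge on N3 and a negative charge on C4, which bears one hydrogen. C2 is triple-bonded to N3, and N3 is joined through C4 to C6. C6 holds a double bond to C5, a methylene end with two hydrogens. These five atoms form an open chain with C2 and C5 at its ends. The new bond C2-C5 forms between those ends and closes a five-membered ring. C2-N3 goes from triple to double, C4-C6 rises to a double bond, and C6-C5 drops to a single bond. The product carries no formal charges, and C5 is now a ring methylene between C2 and C6. Barriers from the reactant at its lowest located minimum, in electronic energy, in the gas phase, on geometries optimised at B3LYP-D3(BJ)/def2-SVP. Between B3LYP-D3(BJ)/def2-SVP and ωB97M-V/def2-TZVP this step's barrier moves by -2.7 kcal/mol: from 14.1 kcal/mol to 11.4 kcal/mol. The median move among 145 steps of its class computed alike is -2.7 kcal/mol; eight of ten of those steps lie between -3.6 kcal/mol and -2.0 kcal/mol: this step lies inside that span. Take what B3LYP-D3(BJ)/def2-SVP gives for the barrier of a next step computed alike, add the class's median, and the result estimates the ωB97M-V/def2-TZVP barrier within an allowance of 0.9 kcal/mol: among the steps counted the allowance covered eight of ten or more. By themselves this step's two barriers differ by 2.7 kcal/mol; the class's median added gives a sum of 11.4 kcal/mol, 0.0 kcal/mol away: within the allowance. The 145 steps counted include this step.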